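I begin at the reactant end of the path, where every bond still stands as drawn. The step I have to think through is `Fc1ccc([C:1]#[N+:7][CH2-:5])cc1.C[Se][CH:8]=[CH2:4]>>C[Se][C@@H:8]1[C:1](c2ccc(F)cc2)=[N:7][CH2:5][CH2:4]1`.

I read the left side. Two molecules stand there. One of them has a benzene ring with fluorine on it. Opposite the fluorine, the ring holds C1. C1 is triply bonded to N7. N7 carries a positive formal charge and is singly bonded to C5, a methylene end with a negative formal charge. So the two formal charges sit on neighbouring atoms. The other molecule has C8 double bonded to C4. C8 also holds selenium, and selenium holds a methyl group. C4 is a terminal carbon with two hydrogens.

Now the right side. I see one molecule with a five-membered ring. Its members are C1, N7, C5, C4 and C8. Selenium stays on C8, and the fluorinated ring stays on C1. N7 is now double bonded to C1. C8 is a stereocentre on this side.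

That settles what I must track. C1-C8 forms. C5-C4 forms. C8-C4 drops to a single bond.

The step drawn here, read from left to right, is a 1,3-dipolar cycloaddition of a nitrile ylide to an alkene.

I fix my terms now: here the level is B3LYP-D3(BJ)/def2-SVP in the gas phase, energies are told in electronic energy and a barrier is measured from the complex of the two partners, save where something else is named. For the bonds I track, the bond orders are of Wiberg's kind, in the IAO basis.

The atom pairs to watch are C1 with C8 and C5 with C4. Once 26% of the stretch of the path in which the bonds change lies behind, the electronic energy at B3LYP-D3(BJ)/def2-SVP in the gas phase has come to 10.3 kcal/mol above the complex of the two partners; C1-C8 measures 2.51 Å (bond order 0.14), C5-C4 measures 2.59 Å (0.16).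

Where does the transition state lie? 36% of the stretch of the path in which the bonds change lies before the transition state.

How high does it stand? The calculation finds a barrier that comes to 11.2 kcal/mol above the complex of the two partners, in electronic energy at B3LYP-D3(BJ)/def2-SVP in the gas phase. Beside it stands a barrier that comes to 13.0 kcal/mol above the complex of the two partners, in electronic energy at ωB97M-V/def2-TZVP//B3LYP-D3(BJ)/def2-SVP in the gas phase.

How far has the making of the new bonds come at the transition state? The two forming bonds have made 24% of their change in bond order at the transition state, on average: by that measure (under 40% early, over 60% late) it is early; where it lies on the way, in per cent of the stretch, is another measure.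

The path runs in one stage.

I go on along the path. Again I look at C1-C8 and C5-C4. Once 51% of the stretch of the path in which the bonds change lies behind, the electronic energy at B3LYP-D3(BJ)/def2-SVP in the gas phase has come to 7.3 kcal/mol above the complex of the two partners; C1-C8 measures 2.25 Å (bond order 0.42), C5-C4 measures 2.24 Å (0.50).

The path goes on beyond the point at 51% of that stretch: the energy there is still 72.1 kcal/mol above the minimum at the product end of the path. Last comes a reaction energy of -64.8 kcal/mol between the minima at the two ends of the path, in electronic energy at B3LYP-D3(BJ)/def2-SVP in the gas phase. This step's reaction energy is better taken from ωB97M-V/def2-TZVP, which on the same geometries gives -71.8 kcal/mol.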